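`C1CO[B:9]([CH2:1][CH:3]=[CH2:5])O1.FC(F)(F)[CH:8]=[O:4]`

What has to happen to the bonds C5-C8, B9-O4 and C1-B9 in `C1CO[B:9]([CH2:1][CH:3]=[CH2:5])O1.FC(F)(F)[CH:8]=[O:4]>>FC(F)(F)[C@H:8]([CH2:5][CH:3]=[CH2:1])[O:4][B:9]1OCCO1`?

The step drawn here, read from left to right, is an allylboration of an aldehyde.

Two bonds have to be made, C5-C8 and B9-O4, and one has to be broken, C1-B9. Start with the molecules that carry these atoms. The boron compound, `[CH2:5]=[CH:3][CH2:1][B:9]1OCCO1`, has B9 inside a ring of five atoms: B9, two oxygens, and the two methylene carbons that bridge those oxygens. Outside that ring, B9 bears an allyl group through C1, a methylene carbon. C1 is joined to C3, which bears one hydrogen, and C3 is joined by a double bond to C5, the terminal methylene end of the group. The other molecule, `[O:4]=[CH:8]C(F)(F)F`, is an aldehyde: C8 bears one hydrogen and a trifluoromethyl group, and it is joined by a double bond to O4.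

Each new bond links one atom of the boron compound to one atom of the aldehyde: C5 goes to C8, and B9 goes to O4. As C1-B9 breaks, the double bond of the allyl group changes place: C5-C3 drops to a single bond, and C3-C1 rises to a double bond. O4-C8 drops to a single bond. At the saddle point, the reacting atoms C1, C3, C5, C8, O4 and B9 form a ring of six atoms, a chair.

In the product, `[CH2:1]=[CH:3][CH2:5][C@H:8]([O:4][B:9]1OCCO1)C(F)(F)F`, C8 bears O4, C5, one hydrogen and the trifluoromethyl group, and it is drawn with one configuration. B9 keeps its ring of five atoms and now bears O4, and C1 is now a terminal methylene end.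

Both barriers are electronic energies in the gas phase, counted from the complex of the two partners, on geometries from B3LYP-D3(BJ)/def2-SVP. At B3LYP-D3(BJ)/def2-SVP the saddle point lies 2.6 kcal/mol below the separated molecules and above the complex to which they first bind, 10.6 kcal/mol below them: the barriers here count from that complex. One caution: in a basis of this size each partner borrows the other's basis functions once the two are close, which lowers the complex and the transition state by a few kcal/mol against the separated molecules (basis-set superposition). From B3LYP-D3(BJ)/def2-SVP to B3LYP-D3(BJ)/def2-TZVP this step's barrier goes from 8.0 kcal/mol to 10.6 kcal/mol: by +2.6 kcal/mol. The class's own record, 112 steps computed alike: a median move of +3.2 kcal/mol, eight of ten from +2.5 kcal/mol to +3.6 kcal/mol: this step lies inside that span. For a next step of this class computed alike: add the class's median to the barrier at B3LYP-D3(BJ)/def2-SVP and allow for 0.7 kcal/mol: in eight of ten or more of these steps the sum lay that near the barrier at B3LYP-D3(BJ)/def2-TZVP. For this step the sum is 11.2 kcal/mol and the barrier at B3LYP-D3(BJ)/def2-TZVP 10.6 kcal/mol: 0.6 kcal/mol apart, within the allowance; taken as it is, the barrier at B3LYP-D3(BJ)/def2-SVP misses that at B3LYP-D3(BJ)/def2-TZVP by 2.6 kcal/mol; this step is one of the 112 steps counted.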